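Read from the reactant as drawn, `[H]/[N:3]=[C:2](/[CH:7]=[CH:6]\C)[NH:4]C`, C2 is the central carbon of an amidine. It carries three groups: N3, doubly bonded and bearing one hydrogen; N4, singly bonded and bearing one hydrogen and a methyl group; and C7, the inner carbon of a propenyl chain. Next to C2, C7 bears one hydrogen and is doubly bonded to C6, and C6 bears one hydrogen and the methyl group that ends the chain. The molecule is open-chain and carries no formal charge. The product as drawn is `C[CH:6]([CH:7]=[C:2]=[NH:3])[NH:4]C`, an isomer of the reactant, also open-chain and uncharged. These two structures are the two ends of one reaction step. Its class: steps of two public data sets, computed anew, in which bonds between the same elements form, break and change their order in the same pattern.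

The step gives N4 a new carbon partner, and C7 lies between the old partner and the new one. N4-C2 breaks and N4-C6 forms. C7-C6 drops to a single bond, and C2-C7 rises to a double bond. C2-N3 is drawn as a double bond on both sides of the arrow. Each hydrogen stays on the atom that bears it in the reactant, and N4 keeps its methyl group and its hydrogen. At the saddle point, N4, C2, C7 and C6 form a four-membered ring, and N3 stands outside that ring. The product is a ketenimine: C2 bears two double bonds, one to C7 and one to N3, and no other substituent, while C6 is now a saturated carbon bearing N4, C7, a methyl group and one hydrogen.

Both barriers are electronic energies in the gas phase, counted from the minimum at the reactant end of the path, on geometries from B3LYP-D3(BJ)/def2-SVP. Between B3LYP/def2-SVP and B3LYP-D3(BJ)/def2-SVP this step's barrier moves by -1.0 kcal/mol: from 65.5 kcal/mol to 64.5 kcal/mol. In its class, 181 steps computed alike, the same change comes to -0.4 kcal/mol in the median and to between -1.1 kcal/mol and +0.1 kcal/mol in eight of ten: this step lies inside that span. Between B3LYP/def2-SVP and B3LYP-D3(BJ)/def2-SVP the class's median move is small, -0.4 kcal/mol: on a next step of this class computed alike it is the allowance that counts: 0.7 kcal/mol around the barrier at B3LYP/def2-SVP with the median added, as in eight of ten or more of these steps. On this step itself 65.5 kcal/mol with the median added gives 65.1 kcal/mol, 0.6 kcal/mol from the 64.5 kcal/mol at B3LYP-D3(BJ)/def2-SVP: within that allowance; taken as it is, the barrier at B3LYP/def2-SVP misses that at B3LYP-D3(BJ)/def2-SVP by 1.0 kcal/mol; this step is itself among the 181 steps counted.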